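`COCC[S:5][O:8][CH2:9][C:4]#[CH:1]`

Look at the sulfur, everyone. S5 carries a methoxyethyl chain and is bonded to O8. O8 sits on the methylene carbon C9, and C9 is attached to C4, which is triply bonded to the terminal carbon C1. The step as drawn is `COCC[S:5][O:8][CH2:9][C:4]#[CH:1]>>COCC[S@@:5]([CH:1]=[C:4]=[CH2:9])=[O:8]`.

What has to change? C1-S5 forms and C9-O8 breaks. C4-C9 rises to a double bond, O8-S5 rises to a double bond, and the triple bond between C1 and C4 becomes a double bond. The step drawn here, read from left to right, is a [2,3]-sigmatropic rearrangement of a propargylic sulfenate to an allenyl sulfoxide. At the transition state, the reacting atoms form a ring of five atoms.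

Now you face the open questions. How high is the barrier? When you say "the barrier", which number do you mean? What happens to it when you change the kind of energy, the level or the medium? And where does the step end?

Barriers are counted from the reactant at its lowest located minimum; unless something else is named they are given in electronic energy, in the gas phase, at ωB97M-V/def2-TZVP//B3LYP-D3(BJ)/def2-SVP. On that footing, the step faces a 24.5 kcal/mol barrier in electronic energy above the reactant at its lowest located minimum at ωB97M-V/def2-TZVP//B3LYP-D3(BJ)/def2-SVP in the gas phase.

Let's go from one kind of energy to the next. The vibrational correction brings you to a 23.3 kcal/mol barrier in electronic energy with zero-point energy above the reactant at its lowest located minimum at ωB97M-V/def2-TZVP//B3LYP-D3(BJ)/def2-SVP in the gas phase. One kind further on, you have a 23.0 kcal/mol barrier in enthalpy above the reactant at its lowest located minimum at ωB97M-V/def2-TZVP//B3LYP-D3(BJ)/def2-SVP in the gas phase.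

The quantity that comes next is the difference between the saddle point and the reactant that enters the rate of the step.

What does the treatment of the low modes do? One treatment leaves a 24.3 kcal/mol barrier in free energy (harmonic, 1 atm) above the reactant at its lowest located minimum at ωB97M-V/def2-TZVP//B3LYP-D3(BJ)/def2-SVP in the gas phase, and another leaves a 23.8 kcal/mol barrier in free energy (low modes after Grimme, 1 atm) above the reactant at its lowest located minimum at ωB97M-V/def2-TZVP//B3LYP-D3(BJ)/def2-SVP in the gas phase. And the standard state? The other choice gives a 24.3 kcal/mol barrier in free energy (harmonic, 1 M) above the reactant at its lowest located minimum at ωB97M-V/def2-TZVP//B3LYP-D3(BJ)/def2-SVP in the gas phase and a 23.8 kcal/mol barrier in free energy (low modes after Grimme, 1 M) above the reactant at its lowest located minimum at ωB97M-V/def2-TZVP//B3LYP-D3(BJ)/def2-SVP in the gas phase.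

Now keep the geometries and change the level. With the saddle point and the minima on both sides kept as optimised at B3LYP-D3(BJ)/def2-SVP, the barrier in electronic energy above the reactant at its lowest located minimum in the gas phase comes to 22.8 kcal/mol at B3LYP-D3(BJ)/def2-SVP, 18.9 kcal/mol at PBE0-D3(BJ)/def2-TZVP, 28.7 kcal/mol at ωB97X-D/def2-SVP and 24.5 kcal/mol at ωB97M-V/def2-TZVP. How does each compare with the level of the geometry? In electronic energy in the gas phase, the change from B3LYP-D3(BJ)/def2-SVP to PBE0-D3(BJ)/def2-TZVP//B3LYP-D3(BJ)/def2-SVP lowers the barrier, counted from the reactant at its lowest located minimum, by 3.9 kcal/mol. And the next one? In electronic energy in the gas phase, the change from B3LYP-D3(BJ)/def2-SVP to ωB97X-D/def2-SVP//B3LYP-D3(BJ)/def2-SVP raises the barrier, counted from the reactant at its lowest located minimum, by 5.9 kcal/mol.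

What about a solvent? Take the first medium. Going from the gas phase to a conductor-like polarizable continuum model of toluene at B3LYP-D3(BJ)/def2-SVP, in electronic energy, moves the barrier, counted from the reactant at its lowest located minimum, by 0.3 kcal/mol, which counts as about the same. With its second model, going from the gas phase to the SMD (solvation model based on density) continuum model of toluene at B3LYP-D3(BJ)/def2-SVP, in electronic energy, moves the barrier, counted from the reactant at its lowest located minimum, by 0.3 kcal/mol, which counts as about the same. Now take the other solvent. Going from the gas phase to a conductor-like polarizable continuum model of acetonitrile at B3LYP-D3(BJ)/def2-SVP, in electronic energy, moves the barrier, counted from the reactant at its lowest located minimum, by 0.7 kcal/mol, which counts as about the same. With its second model, going from the gas phase to the SMD (solvation model based on density) continuum model of acetonitrile at B3LYP-D3(BJ)/def2-SVP, in electronic energy, moves the barrier, counted from the reactant at its lowest located minimum, by 0.9 kcal/mol, which counts as about the same.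

Where does the step lead? The path shows a 3.9 kcal/mol reaction energy in electronic energy between the minima at the two ends of the path at B3LYP-D3(BJ)/def2-SVP in the gas phase. The step ends with a -4.2 kcal/mol reaction energy in electronic energy between the minima at the two ends of the path at ωB97M-V/def2-TZVP//B3LYP-D3(BJ)/def2-SVP in the gas phase.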